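`C[n:8]1[n:6][n:3][c:5](CC2OCCO2)[n:4]1>>C[N-:8][N+:4]#[C:5]CC1OCCO1.[N:6]#[N:3]`

`CCC(=O)C[c:5]1[n:3][n:6][n:8](C)[n:4]1>>CCC(=O)C[C:5]#[N+:4][N-:8]C.[N:3]#[N:6]`

Each of the two reactions drawn here, read from left to right, is a loss of dinitrogen from a 2-substituted tetrazole to a nitrile imine.

The single change between the two structures is the group on the methylene carbon: the 1,3-dioxolan-2-yl member carries there a five-membered ring with two oxygens, bonded through the carbon between those oxygens, and the propanoyl member carries a ketone carbonyl bearing an ethyl group. Each reactant is a tetrazole, a five-membered ring of four nitrogens and one carbon. The ring carbon C5 holds the methylene carbon, and the ring nitrogen N8 holds a methyl group. Around the ring, C5 is bonded to N3 and N4, N3 to N6, N6 to N8, and N8 to N4. In both members two bonds break, C5-N3 and N8-N6, and no new bond forms. The pair N3 and N6 departs as dinitrogen, with N6-N3 drawn as its triple bond. The other product is an open chain: C5-N4 is drawn as a triple bond, N4 bears a positive formal charge, and N8, still holding its methyl group, bears a negative one. The changed group stands on the methylene carbon, one atom removed from C5, and none of its own bonds is drawn as changing.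

The energies in both media rest on the geometries optimised in the gas phase; all barriers here are electronic energies from one level, B3LYP-D3(BJ)/def2-SVP; for either member a barrier is the height above the reactant at its lowest located minimum; two barriers that lie 1.0 kcal/mol or less apart count as too close to call.

The barriers in the gas phase are 42.7 kcal/mol for the 1,3-dioxolan-2-yl member and 44.2 kcal/mol for the propanoyl member; the 1,3-dioxolan-2-yl member's is the lower by 1.5 kcal/mol.

For the 1,3-dioxolan-2-yl member the barrier in a conductor-like polarizable continuum model of toluene is 44.6 kcal/mol, for the propanoyl member it is 46.1 kcal/mol; the gap is 1.5 kcal/mol, and the lower barrier is the 1,3-dioxolan-2-yl member's.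

Set against the gas phase, the conductor-like model of toluene moves the 1,3-dioxolan-2-yl member's barrier by +1.9 kcal/mol and the propanoyl member's by +1.9 kcal/mol: taken as the propanoyl member's barrier less the 1,3-dioxolan-2-yl member's, the gap is +1.5 kcal/mol before the change and after, the same to the tenth.

For the 46 pairs counted in this class, which 46 reactions make up, 1.7 kcal/mol is the median size of a barrier's move and 0.2 kcal/mol that of a gap's; eight of ten gaps move by 0.7 kcal/mol or less; of the 30 pairs whose gap is called in the gas phase, the order in the conductor-like model of toluene is the same in 27, the reverse in none and too close to call in 3; the count takes in this pair too.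

For a further pair of this class, carry the gap over from the gas phase to the conductor-like model of toluene unchanged and allow 0.7 kcal/mol, which covers eight cases of ten; the barriers themselves move at least twice as far: 1.7 kcal/mol in the median against 0.2 kcal/mol; how true the continuum model is lies outside these numbers.

This pair's own move of the gap, 0.0 kcal/mol, lies within the 0.7 kcal/mol that covers eight cases of ten; the 1,3-dioxolan-2-yl member has the lower barrier in the gas phase and in the conductor-like model of toluene alike: the order holds.

How often such an estimate holds was counted on some computed cases of the class; for further cases it may hold less often.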